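`O=[c:5]1[o:1][c:2](-c2cccc(C3CCC3)c2)[n:9][s:6]1`

Take nothing on trust, and start with what the drawing shows. C2 carries an aryl ring that bears a cyclobutyl group, and C5 carries a carbonyl oxygen. O1 bridges C2 and C5, while N9 and S6 complete the other side of the ring. The ring as drawn has five members. The step as drawn is `O=[c:5]1[o:1][c:2](-c2cccc(C3CCC3)c2)[n:9][s:6]1>>O=[C:5]=[O:1].c1cc(C2CCC2)cc([C:2]#[N+:9][S-:6])c1`. As drawn, from left to right, this step is a loss of carbon dioxide from a 1,3,4-oxathiazol-2-one to a nitrile sulfide. Two bonds break, C2-O1 and S6-C5, and the drawing alone cannot say how they go.

The forecaster reasoned that breaking either bond alone would give an open chain that would collapse back. It concluded that both bonds would let go across one saddle, in one stage. The forecaster judged S6-C5 to be long and weak, so it expected that bond to lengthen first. C2-O1 should be stiffened by conjugation and should follow. The forecaster expected a central saddle, since the straightening of the carbon dioxide unit and the growth of the triple bond would be midway there. The forecaster reasoned that the strong bonds of carbon dioxide and the nitrile would repay the two broken bonds only in part.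

Each of those claims now has to face the calculation. The level is B3LYP-D3(BJ)/def2-SVP in the gas phase and the energies are given in electronic energy, unless something else is named; a barrier is counted from the minimum at the reactant end of the path. The charges are IAO charges and the bond orders are of Wiberg's kind, in the IAO basis.

What do C2-O1 and S6-C5 look like at the outset? 1% into the stretch of the path in which the bonds change, the electronic energy at B3LYP-D3(BJ)/def2-SVP in the gas phase stands at 6.0 kcal/mol above the minimum at the reactant end of the path; C2-O1 is 1.46 Å long (bond order 0.95), S6-C5 is 1.84 Å long (0.98).

Where does the transition state lie? The transition state lies at 48% of the stretch of the path in which the bonds change. And what do C2-O1 and S6-C5 look like at that point? 48% into the stretch of the path in which the bonds change, the electronic energy at B3LYP-D3(BJ)/def2-SVP in the gas phase stands at 33.4 kcal/mol above the minimum at the reactant end of the path; C2-O1 is 2.06 Å long (bond order 0.27), S6-C5 is 2.18 Å long (0.53). The blind forecast that the transition state would be central does not hold: the two breaking bonds have made 62% of their change in bond order at the transition state, on average: by that measure (under 40% early, over 60% late) it is late; where it lies on the way, in per cent of the stretch, is another measure.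

Do C2-O1 and S6-C5 really move as a pair, or does one of them run ahead? The blind forecast that S6-C5 would change before C2-O1 along the path does not hold: along the path S6-C5 lags behind C2-O1. C2-O1 is half changed at 32% of the stretch of the path in which the bonds change, and S6-C5 is half changed at 48% of that stretch.

How high is the climb to that saddle? The climb comes out as a barrier in electronic energy above the minimum at the reactant end of the path at ωB97M-V/def2-TZVP//B3LYP-D3(BJ)/def2-SVP in the gas phase that comes to 40.8 kcal/mol. Beside it stands a barrier in electronic energy above the minimum at the reactant end of the path at B3LYP-D3(BJ)/def2-SVP in the gas phase that comes to 33.4 kcal/mol. The blind forecast of 33.0 kcal/mol for the barrier in electronic energy above the minimum at the reactant end of the path at B3LYP-D3(BJ)/def2-SVP in the gas phase was 0.4 kcal/mol too low, which counts as a hit.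

How many stages does the path have? The blind forecast that the path would run in one stage holds: the path runs in one stage.

What is left of C2-O1 and S6-C5 beyond the saddle? 77% into the stretch of the path in which the bonds change, the electronic energy at B3LYP-D3(BJ)/def2-SVP in the gas phase stands at 26.0 kcal/mol above the minimum at the reactant end of the path; C2-O1 is 2.34 Å long (bond order 0.06), S6-C5 is 2.48 Å long (0.23). The point at 77% of that stretch is not the path's end: its energy stands 17.8 kcal/mol above the minimum at the product end of the path. The calculation gives an 8.2 kcal/mol reaction energy in electronic energy between the minima at the two ends of the path at B3LYP-D3(BJ)/def2-SVP in the gas phase.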